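The groups at the reacting atoms can be read off the reaction as drawn: `FC(F)(F)c1ccc(/[CH:7]=[CH:2]/[CH2:1][SiH3:4])cc1>>FC(F)(F)c1ccc([C@@H:7]([CH:2]=[CH2:1])[SiH3:4])cc1`. The step drawn here, read from left to right, is a 1,3-silyl shift of an allylsilane.

In the reactant, `FC(F)(F)c1ccc(/[CH:7]=[CH:2]/[CH2:1][SiH3:4])cc1`, the silicon atom Si4 carries three hydrogens and one carbon, C1, and it bears no other substituent. C1 is a methylene carbon, with two hydrogens, Si4 and C2 as its neighbours. C2 bears one hydrogen and is joined by the drawn double bond to C7. C7 also bears one hydrogen, and its remaining substituent is a benzene ring. That ring carries a trifluoromethyl group para to C7. The aryl group therefore sits directly on one end of the three-carbon unit C1, C2 and C7, and the silyl group sits on the other end. C2, in the middle, bears hydrogen alone.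

The product, `[CH2:1]=[CH:2][C@@H:7]([SiH3:4])c1ccc(C(F)(F)F)cc1`, has the same atoms joined differently. Here C7 carries a hydrogen, the benzene ring, Si4 and C2, which makes four different groups, and the structure is drawn as one configuration at this new stereocentre. C2 and C1 now form a vinyl group, with C1 as its terminal methylene end. The three hydrogens on Si4, the benzene ring and the trifluoromethyl group appear unchanged on both sides of the drawing.

Between these two structures, the bond Si4-C7 forms and the bond Si4-C1 breaks, so one bond to silicon is made and one is lost. C1-C2 rises to a double bond, and C2-C7 drops to a single bond. Si4 thus passes from C1 to C7, across the three-carbon unit, while the double bond moves from the aryl-bearing end of that unit to its methylene end. The two drawings fix which atoms are joined at each end of the step. The energies of the step and the structure of its saddle point come from the calculation, which followed the path from that saddle point down to both ends.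

At B3LYP-D3(BJ)/def2-SVP in the gas phase: electronic energies, counted from the minimum at the reactant end of the path; a bond's progress is the share made of its change in Wiberg bond order between the path's two ends. 47.5 kcal/mol is the barrier, +6.5 kcal/mol the reaction energy. The saddle point in numbers: Si4-C7 2.35 Å (bond order 0.24) and Si4-C1 2.43 Å (bond order 0.21). On the mean the two forming and breaking bonds have come 53% of their way at the saddle point; the 45 steps of its class computed alike show a median of 52%, eight of ten between 50% and 54%: this step lies at the upper edge of that span, within a point of its end. Of these steps the half with a reaction energy of +4.2 kcal/mol or under has its saddle points at a median of 51%, the other half at 53%: in this class the bonds have come less far at the saddle points of the less uphill steps; this step is of the more uphill half. Over 116 classes computed alike the classes' saddle points lie at a median of 27% in the most downhill third of the classes, by their median reaction energies (-107.7 kcal/mol to -31.9 kcal/mol), of 40% in the middle third and of 51% in the third at the uphill end (-6.0 kcal/mol to +37.8 kcal/mol); this step's class, at +4.2 kcal/mol, stands in the last third; for related steps textbooks know this direction, the more downhill the earlier the saddle point, as the Hammond postulate. Of every 100 steps of this step's class 0 have the bond in Si4-C7's place further along at the saddle point, 100 the one in Si4-C1's place, and in 0 the two are level or no call can be made; in this step Si4-C1 is the further along. On a next step of this step's class allow for 2 points to either side of the class's median: eight of ten or more of its steps lie within that; less far the less uphill that next step is.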